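`O=[C:9]=[CH:6]F.FC(F)(F)c1cccc([CH:4]=[O:7])c1`

Two bonds to make: C6-C4 forms, and C9-O7 forms. Two double bonds give way in the same step: C6-C9 drops to a single bond, and C4-O7 drops to a single bond.

Where these atoms sit. The first molecule is fluoroketene, `O=C=CF`, labelled `O=[C:9]=[CH:6]F`. C9 is its central carbon, doubly bonded to an unlabelled oxygen on one side and to C6 on the other. C6 is the end carbon and carries one hydrogen and one fluorine.

The second molecule is `O=Cc1cccc(C(F)(F)F)c1`, labelled `FC(F)(F)c1cccc([CH:4]=[O:7])c1`, a benzaldehyde with a trifluoromethyl group meta to the aldehyde group. C4 is the aldehyde carbon: it carries one hydrogen and the benzene ring, and it is doubly bonded to O7. The other four ring positions carry hydrogen.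

The product is `O=C1O[C@@H](c2cccc(C(F)(F)F)c2)[C@@H]1F`, labelled `O=[C:9]1[C@@H:6](F)[C@H:4](c2cccc(C(F)(F)F)c2)[O:7]1`. It is a lactone with a four-membered ring. Going round that ring: C9, C6, C4, O7, and back to C9. C9 keeps its unlabelled oxygen as the lactone carbonyl, and O7, once the aldehyde oxygen, is now the ring oxygen. The fluorine stays on C6, which stands between C9 and C4. The aryl ring stays on C4, which stands between C6 and O7, and its trifluoromethyl group is still meta. C6 and C4 each keep their hydrogen, so fluorine and aryl end up on neighbouring ring carbons. Both of these carbons are stereocentres in the product as drawn, each with a defined configuration, and neither is a stereocentre in the starting molecules.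

This reaction's class has a card, which rests on 40 reactions of our own computing; each is, as drawn, a [2+2] cycloaddition of a ketene with a carbonyl compound to a beta-lactone, and has a path that joins its two ends; all of them pair a monosubstituted ketene with an aromatic aldehyde. Energies are electronic energies at ωB97M-V/def2-TZVP//B3LYP-D3(BJ)/def2-SVP in the gas phase; a barrier counts from the separated molecules. The card's barriers have a median of 19.0 kcal/mol; eight of ten lie between 12.4 kcal/mol and 24.0 kcal/mol. With each member left out in turn, the median of the others misses its barrier by 3.7 kcal/mol on the mean and comes within two kcal/mol for 30% of them. This reaction's own estimate, made without it, is 19.1 kcal/mol. Its calculated barrier is 11.1 kcal/mol. That lies under the lower end of the span of the card's middle eight tenths. The estimate came out 8.0 kcal/mol too high, a miss larger than the card's mean error of 3.7 kcal/mol. At the saddle point, for C6-C4 eight of ten of the card's reactions have 2.45 Å to 2.60 Å, the card estimates 2.54 Å, and the calculation gives 2.57 Å; for C9-O7 eight of ten of the card's reactions have 1.62 Å to 1.78 Å, the card estimates 1.70 Å, and the calculation gives 1.76 Å. By how far its bonds have changed, this is an early transition state.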